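Read off the drawing first: `CNC(=O)[c:11]1[cH:4][cH:12][c:13]([O:5][CH2:2]/[CH:9]=[CH:6]/C)[cH:3][cH:1]1>>CNC(=O)[C:11]1=[CH:4][C@@H:12]([C@H:6](C)[CH:9]=[CH2:2])[C:13](=[O:5])[CH:3]=[CH:1]1`. O5 sits on ring carbon C13 and carries the chain C2, C9, C6, with a methyl group on C6. C12 is the ring carbon beside C13 and bears one hydrogen, and the methylamide group stands on C11, across the ring from C13.

As drawn, from left to right, this step is a Claisen-type [3,3]-sigmatropic rearrangement of an allyl vinyl or allyl aryl ether, sulfide or amine.

So C12-C6 forms and O5-C2 breaks. C13-O5 and C2-C9 rise to double bonds, and C9-C6 drops to a single bond. Six of the labelled atoms form a ring at the transition state, in a chair.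

How hard should this be? The forecaster reasoned that the carbon-oxygen bond would be largely gone and the ring's sextet disrupted before the new carbon-carbon bond was made, so the climb should be costly. The amide on C11 should leave C12 slightly less nucleophilic toward C6. The methyl on C6 should add some cost at the transition state. From the structures one would expect the step to release energy on balance, since a new carbonyl and a new carbon-carbon bond should outweigh the ring stabilisation lost.

Convention for everything below: energies are given in electronic energy at ωB97M-V/def2-TZVP//B3LYP-D3(BJ)/def2-SVP in the gas phase and a barrier is counted from the reactant at its lowest located minimum, unless something else is named. The calculation places the saddle point at a barrier of 39.9 kcal/mol in electronic energy above the reactant at its lowest located minimum at ωB97M-V/def2-TZVP//B3LYP-D3(BJ)/def2-SVP in the gas phase. The blind forecast of 33.0 kcal/mol for the barrier in electronic energy above the reactant at its lowest located minimum at ωB97M-V/def2-TZVP//B3LYP-D3(BJ)/def2-SVP in the gas phase turned out 6.9 kcal/mol too low.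

Now the kinds of energy, one at a time. Adding the zero-point term gives a barrier of 38.3 kcal/mol in electronic energy with zero-point energy above the reactant at its lowest located minimum at ωB97M-V/def2-TZVP//B3LYP-D3(BJ)/def2-SVP in the gas phase.

The enthalpy of activation is the enthalpy difference between the transition state and the reactant: the electronic energy difference with zero-point and thermal energy included, plus the pressure-volume term.

As an enthalpy, the step shows a barrier of 38.0 kcal/mol in enthalpy above the reactant at its lowest located minimum at ωB97M-V/def2-TZVP//B3LYP-D3(BJ)/def2-SVP in the gas phase. Next, the harmonic free energy comes to a barrier of 39.5 kcal/mol in free energy (harmonic, 1 atm) above the reactant at its lowest located minimum at ωB97M-V/def2-TZVP//B3LYP-D3(BJ)/def2-SVP in the gas phase. Treating the low modes and moving the standard state gives a barrier of 39.0 kcal/mol in free energy (low modes after Grimme, 1 M) above the reactant at its lowest located minimum at ωB97M-V/def2-TZVP//B3LYP-D3(BJ)/def2-SVP in the gas phase.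

Then the level of theory, with the structures kept. Side by side, the barrier in electronic energy above the reactant at its lowest located minimum in the gas phase, always with the saddle point and the minima on both sides as optimised at B3LYP-D3(BJ)/def2-SVP, comes to 33.9 kcal/mol at B3LYP-D3(BJ)/def2-SVP, 37.2 kcal/mol at B3LYP/6-31G(d), 32.3 kcal/mol at B3LYP-D3(BJ)/6-31G(d), 31.8 kcal/mol at B3LYP-D3(BJ)/def2-TZVP and 39.9 kcal/mol at ωB97M-V/def2-TZVP. For my notes, with B3LYP-D3(BJ)/def2-SVP as the reference, B3LYP-D3(BJ)/def2-TZVP//B3LYP-D3(BJ)/def2-SVP gives a barrier, counted from the reactant at its lowest located minimum, that is 2.1 kcal/mol lower, in electronic energy in the gas phase.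

Where does the step lead? The path has a reaction energy that comes to 14.2 kcal/mol in electronic energy between the minima at the two ends of the path at ωB97M-V/def2-TZVP//B3LYP-D3(BJ)/def2-SVP in the gas phase. Separate minima give a reaction energy that comes to 12.8 kcal/mol in electronic energy between the reactant and the product, each at its lowest located minimum at ωB97M-V/def2-TZVP//B3LYP-D3(BJ)/def2-SVP in the gas phase. The blind forecast of -11.0 kcal/mol for the reaction energy in electronic energy between the reactant and the product, each at its lowest located minimum at ωB97M-V/def2-TZVP//B3LYP-D3(BJ)/def2-SVP in the gas phase turned out 23.8 kcal/mol too low.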